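`C[N:5]1[C:3](=[O:6])[C:9](=O)[C:1](Cl)=[C:8]1c1ccc(F)cc1>>C/[N:5]=[C:8](\c1ccc(F)cc1)[C:1](Cl)=[C:9]=O.[C-:3]#[O+:6]`

`C[N:5]1[C:3](=[O:6])[C:9](=O)[C:1](Cl)=[C:8]1c1c(F)c(F)c(F)c(F)c1F>>C/[N:5]=[C:8](\c1c(F)c(F)c(F)c(F)c1F)[C:1](Cl)=[C:9]=O.[C-:3]#[O+:6]`

The two reactions shown share their class: either one, taken from left to right as drawn, is a loss of carbon monoxide from a pyrrole-2,3-dione to an imidoylketene.

The 4-fluorophenyl member and the pentafluorophenyl member share the same core on the left-hand side: a five-membered ring of N5, C3, C9, C1 and C8. N5 carries a methyl group, C3 and C9 are both carbonyl carbons, C1 carries the chlorine, and a double bond joins C1 to C8. The right-hand side of each reaction has two separate molecules: carbon monoxide, made up of C3 and O6, and an open chain with an imine nitrogen at N5 and a ketene carbon at C9.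

Two bonds break, N5-C3 and C3-C9, and the ring is gone. No link appears between atoms that were unbonded on the left-hand side. The changes on the right-hand side are in bonds that were already there: N5-C8 rises to a double bond, C9-C1 rises to a double bond, C1-C8 drops to a single bond, and C3-O6 goes from a double bond to the triple bond of carbon monoxide.

The one group that differs is the aromatic ring on C8. In the 4-fluorophenyl member, this ring has one fluorine, opposite its attachment to C8. In the pentafluorophenyl member, all five open ring positions have fluorine. On both sides of each reaction, the group is bonded directly to C8, an atom whose bonds to N5 and C1 change. C8 is next to N5, and N5 is an end of the broken N5-C3 bond.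

Two reaction energies within 1.0 kcal/mol of each other are too close to call; otherwise the more negative one is named as the lower; the reaction energies compared are electronic ones, for the gas phase; one definition serves both members: right-hand side less left-hand side, taken between the separate, relaxed molecules of the two sides; structures are not part of the comparison: reactants and products are those optimised at B3LYP-D3(BJ)/def2-SVP for both levels.

At M06-2X/def2-TZVP the 4-fluorophenyl member shows a reaction energy of 36.9 kcal/mol, the pentafluorophenyl member one of 33.8 kcal/mol: the pentafluorophenyl member is lower in reaction energy by 3.1 kcal/mol.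

For the reaction energy at ωB97M-V/def2-TZVP the calculation returns 36.3 kcal/mol for the 4-fluorophenyl member and 33.5 kcal/mol for the pentafluorophenyl member; the two differ by 2.8 kcal/mol, with the pentafluorophenyl member the lower.

Run the pentafluorophenyl member's reaction forwards and the 4-fluorophenyl member's backwards, on paper: the energy of that exchange is the pentafluorophenyl member's reaction energy less the 4-fluorophenyl member's.

The shifts from M06-2X/def2-TZVP to ωB97M-V/def2-TZVP are -0.6 kcal/mol (the 4-fluorophenyl member) and -0.3 kcal/mol (the pentafluorophenyl member); the difference reads -3.1 kcal/mol at M06-2X/def2-TZVP and -2.8 kcal/mol at ωB97M-V/def2-TZVP and so changes by 0.3 kcal/mol.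

From 158 reactions of this class 252 pairs were formed and counted: by size, reaction energies shift by 0.3 kcal/mol in the median and differences change by 0.3 kcal/mol; eight in ten differences change by no more than 0.6 kcal/mol; 190 pairs can be ranked at M06-2X/def2-TZVP, and at ωB97M-V/def2-TZVP the ranking is unchanged in 181, reversed in none and lost, as too close, in 9; this pair was itself counted for the class.

For one more pair from the class, the difference at ωB97M-V/def2-TZVP can be put equal to the one at M06-2X/def2-TZVP, a rule that is off by 0.6 kcal/mol or less eight times out of ten; the ranking is kept in 181 of 190 ranked pairs; single reaction energies are shifted no more than differences in this class: 0.3 kcal/mol against 0.3 kcal/mol in the median; the 0.6 kcal/mol reflects how the differences scatter, not how accurate either level is.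

This pair's own difference changes by 0.3 kcal/mol between the two settings, within the rule's 0.6 kcal/mol; and the pentafluorophenyl member keeps the lower reaction energy from M06-2X/def2-TZVP to ωB97M-V/def2-TZVP.

How often such an estimate holds was counted on some computed cases of the class; for further cases it may hold less often.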